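Let us start with the ring of atoms in which the bonds change, and write the step out so that we can all see it: `[CH:3]#[N+:7][NH-:8].FC(F)(F)c1cccc(C[C:6]#[CH:1])c1>>FC(F)(F)c1cccc(C[c:6]2[cH:3][n:7][nH:8][cH:1]2)c1`. As drawn, from left to right, this step is a 1,3-dipolar cycloaddition of a nitrile imine to an alkyne. At the saddle point the reacting atoms form a ring of five atoms: C3, N7, N8, C1 and C6.

We read the partners atom by atom. In `[CH:3]#[N+:7][NH-:8]`, C3 carries a hydrogen and is triply bonded to N7, which bears the formal plus charge; N7 is joined to N8, which bears the formal minus charge and a hydrogen. In `[CH:1]#[C:6]Cc1cccc(C(F)(F)F)c1`, C6 is triply bonded to the terminal carbon C1, and a methylene group links C6 to a benzene ring with a trifluoromethyl group in the meta position. Two bonds form, C3-C6 and N8-C1. In the product `FC(F)(F)c1cccc(C[c:6]2[cH:3][n:7][nH:8][cH:1]2)c1`, these five atoms make up one ring, N8 still has its hydrogen, and the methylene group stays on C6.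

Two questions lie open. How high is the saddle point, and how far does that number differ from level to level on the same structures?

We optimise the saddle point and the minima on both sides at B3LYP-D3(BJ)/def2-SVP in the gas phase; each other level is a single point on those geometries. The setting, unless another is named: electronic energy, B3LYP-D3(BJ)/def2-SVP, the gas phase, with a barrier measured from the separated molecules. For our step the calculation finds a 5.7 kcal/mol barrier at B3LYP-D3(BJ)/def2-SVP in the gas phase, in electronic energy, above the separated molecules. The whole step carries a -109.3 kcal/mol reaction energy at B3LYP-D3(BJ)/def2-SVP in the gas phase, in electronic energy, between the separate, relaxed molecules of the two sides.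

Now we keep the functional and the structures and replace the basis set. What does the saddle point cost there? We get a 4.2 kcal/mol barrier at B3LYP-D3(BJ)/6-31G(d)//B3LYP-D3(BJ)/def2-SVP in the gas phase, in electronic energy, above the separated molecules. Against the geometry's own level, in electronic energy in the gas phase, the change from B3LYP-D3(BJ)/def2-SVP to B3LYP-D3(BJ)/6-31G(d)//B3LYP-D3(BJ)/def2-SVP lowers the barrier, counted from the separated molecules, by 1.5 kcal/mol. For the whole step we have a -110.2 kcal/mol reaction energy at B3LYP-D3(BJ)/6-31G(d)//B3LYP-D3(BJ)/def2-SVP in the gas phase, in electronic energy, between the separate, relaxed molecules of the two sides.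

One more level remains on these structures. What is the barrier there? The calculation has a 10.4 kcal/mol barrier at B3LYP/6-31G(d)//B3LYP-D3(BJ)/def2-SVP in the gas phase, in electronic energy, above the separated molecules. Against the geometry's own level, in electronic energy in the gas phase, the change from B3LYP-D3(BJ)/def2-SVP to B3LYP/6-31G(d)//B3LYP-D3(BJ)/def2-SVP raises the barrier, counted from the separated molecules, by 4.7 kcal/mol. The whole step comes out with a -104.9 kcal/mol reaction energy at B3LYP/6-31G(d)//B3LYP-D3(BJ)/def2-SVP in the gas phase, in electronic energy, between the separate, relaxed molecules of the two sides.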